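The groups on the reacting atoms can be read from the drawing of the step, `C/[N:6]=[C:7](\C)[O:3][c:1]1ccc(-c2ncco2)cc1>>C[N:6]([C:7](C)=[O:3])[c:1]1ccc(-c2ncco2)cc1`. The step drawn here, read from left to right, is a Chapman rearrangement. The molecule on the left is an aryl imidate, neutral as drawn. Its nitrogen N6 carries a methyl group and is joined by a double bond to C7. C7 carries a methyl group of its own and a single bond to the oxygen O3, and O3 links C7 to C1, a carbon of a benzene ring. The two other partners of C1 are ring carbons, and it bears no hydrogen. At the position para to C1 the benzene ring carries an oxazole ring, attached through the oxazole carbon that stands between the ring's nitrogen and its oxygen. The molecule on the right is an isomer of the reactant, a tertiary amide, likewise neutral: an acetamide whose nitrogen N6 carries the methyl group and the aryl ring. C7 is its carbonyl carbon and O3 its carbonyl oxygen, with C7 as the sole partner of O3. On the product side the new bond is C1-N6, joining the ring carbon to the nitrogen. C1-O3 breaks. O3-C7 rises to a double bond, and C7-N6 drops to a single bond. Both O3 and N6 are bonded to C7 on each side of the arrow, with C1 passing from the one end of that unit to the other. By reaction energy is meant the difference between the reactant and the product, each at its lowest located minimum; the comparison is of electronic energies in the gas phase; one set of geometries, optimised at B3LYP-D3(BJ)/def2-SVP, serves both levels. From M06-2X/def2-TZVP to ωB97M-V/def2-TZVP this step's reaction energy goes from -18.7 kcal/mol to -19.5 kcal/mol: the reaction energy shifts by -0.8 kcal/mol. For this class (151 counted steps), shifts run from -1.7 kcal/mol to -0.7 kcal/mol in eight cases of ten, with a median of -1.2 kcal/mol; this step is among those counted and lies inside that span. With a further step of this class in hand, take 1.2 kcal/mol off the value at M06-2X/def2-TZVP, and the result estimates that step's reaction energy at ωB97M-V/def2-TZVP, usually to within 0.5 kcal/mol, as far as that span reaches from the median; the margin tells how well the one level can stand in for the other in this class, not how accurate either is. Worked on this step, -18.7 kcal/mol less 1.2 kcal/mol makes -19.9 kcal/mol, against -19.5 kcal/mol at ωB97M-V/def2-TZVP, a gap of 0.4 kcal/mol, inside the margin.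

How often such an estimate holds was counted on some computed cases of the class; for further cases it may hold less often.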